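`CC(C)(C)OC(=O)[C@@:1]1(C)[CH2:2][C:3](=O)[O:9]1>>CC(C)(C)OC(=O)[C:1](C)=[CH2:2].O=[C:3]=[O:9]`

`CCC[C@@:1]1(C)[CH2:2][C:3](=O)[O:9]1>>CCC[C:1](C)=[CH2:2].O=[C:3]=[O:9]`

Each of the two reactions drawn here, read from left to right, is a loss of carbon dioxide from a beta-lactone ([2+2] cycloreversion to an alkene).

One change separates the two structures: the group on C1 is a tert-butoxycarbonyl group in the tert-butoxycarbonyl member and a propyl group in the propyl member. Each reactant holds a four-membered lactone ring. Going round that ring: C1 is bonded to O9 and to the methylene carbon C2; C2 is bonded to the carbonyl carbon C3; and C3 closes the ring through O9. C1 also carries a methyl group and is a stereocentre. In both members, C2-C3 breaks and C1-O9 breaks, which opens the ring into two molecules. No bond forms between atoms that were previously unbonded. C2-C1 rises to a double bond, and O9-C3 rises to a double bond. The changed group sits directly on C1, a reacting atom that loses its bond to O9. In the tert-butoxycarbonyl member, the ester carbonyl carbon is the atom attached to C1; in the propyl member, it is the end carbon of a straight three-carbon chain. Carbon dioxide, built on C3 and O9, is a product of both reactions. The other product is an alkene with C2 as its terminal methylene, and C1 keeps the methyl group and the varied group.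

A gap is called only where it is larger than 1.0 kcal/mol; the level and the medium stay the same throughout: B3LYP-D3(BJ)/def2-SVP, in the gas phase; both members' barriers are counted from the reactant at its lowest located minimum; both kinds of energy rest on the geometries computed at B3LYP-D3(BJ)/def2-SVP, and the harmonic frequencies are computed there too; 298.15 K and 1 atm, ideal gas, are the conditions of the free energies.

The barriers in electronic energy are 34.4 kcal/mol for the tert-butoxycarbonyl member and 33.5 kcal/mol for the propyl member: 0.9 kcal/mol apart, and so too close to call.

For the tert-butoxycarbonyl member the barrier in free energy is 31.5 kcal/mol, for the propyl member it is 30.0 kcal/mol, a gap of 1.5 kcal/mol with the propyl member as the lower.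

The barriers move by -2.9 kcal/mol for the tert-butoxycarbonyl member and by -3.5 kcal/mol for the propyl member between electronic energy and free energy; the gap, the propyl member's barrier less the tert-butoxycarbonyl member's, goes from -0.9 kcal/mol to -1.5 kcal/mol: a move of 0.6 kcal/mol.

Taking the counted pairs of the class together, 196 pairs of 106 reactions, the sizes of the moves have these medians: 3.1 kcal/mol for a barrier, 0.3 kcal/mol for a gap; for eight of ten gaps the move is 0.7 kcal/mol or less; 151 of the pairs have a gap that is called in electronic energy: in free energy the order is kept in 142 of these, turned round in none and too close to call in 9; the count takes in this pair too.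

Should a further pair of this class come up, the gap in free energy is usually found within 0.7 kcal/mol of the gap in electronic energy; against a gap's 0.3 kcal/mol, a barrier's own median move is 3.1 kcal/mol: twice as much or more; none of these numbers says how accurate the harmonic treatment is.

Here the gap moves by 0.6 kcal/mol, which is within the allowance of 0.7 kcal/mol; and an order that cannot be called in electronic energy is called in free energy: the lower barrier is the propyl member's.

How often such an estimate holds was counted on some computed cases of the class; for further cases it may hold less often.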